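Student: What happens to the atoms in this reaction, and what barrier goes with it?

Tutor: Begin with the groups at the reacting atoms, as drawn in `[CH:4]#[N+:6][NH-:1].COC[C:8](C)=[CH2:3]>>COC[C@:8]1(C)[NH:1][N:6]=[CH:4][CH2:3]1`. The step drawn here, read from left to right, is a 1,3-dipolar cycloaddition of a nitrile imine to an alkene. The first molecule, `[CH:4]#[N+:6][NH-:1]`, is a chain of three atoms: C4, N6 and N1. C4 carries one hydrogen and is joined to N6 by a triple bond. N6 carries a positive formal charge and has no hydrogen. N1 carries a negative formal charge and one hydrogen. No carbon group stands on any of these three atoms.

The second molecule, `[CH2:3]=[C:8](C)COC`, has its double bond between C3 and C8. C3 is a methylene end with two hydrogens. C8 has no hydrogen and bears two groups, a methyl group and a methoxymethyl group. The oxygen of the methoxymethyl group is bonded to the carbon attached to C8 and to a methyl carbon, and it takes no part in the bond changes.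

Now pair the ends. Two bonds form between the molecules. C4-C3 joins the hydrogen-bearing carbon of the chain to the methylene end of the alkene. N1-C8 joins the negatively charged nitrogen to the carbon that holds the two groups. In the same step, C3-C8 drops to a single bond, and C4-N6 drops from a triple bond to a double bond.

The product, `COC[C@@:8]1(C)[CH2:3][CH:4]=[N:6][NH:1]1`, is a neutral five-membered ring of N1, N6, C4, C3 and C8. Its new features are the two ring bonds named above and a stereocentre at C8, which now bears N1, C3 and both of its groups.

B3LYP-D3(BJ)/def2-SVP for energies, geometries and harmonic frequencies alike, ideal gases at 298.15 K and 1 atm each; in this class two molecules meet at the saddle point, and barriers count from the separated molecules. The Gibbs free energy of activation is the electronic barrier plus the changes in zero-point energy and thermal enthalpy, plus the entropy term, which is minus the temperature times the change in entropy. This reaction's barrier: 4.7 kcal/mol in electronic energy, 17.4 kcal/mol in free energy; the correction is +12.7 kcal/mol. The entropy term alone comes to +12.1 kcal/mol: at the saddle point two molecules move as one unit, and free motion has turned into vibration. Four in five of 176 counted reactions of the class show a correction from +12.5 kcal/mol to +14.3 kcal/mol, median +13.2 kcal/mol; here it lies inside that range. A margin of 1.1 kcal/mol around the electronic barrier plus 13.2 kcal/mol took in at least four in five of these reactions: keep it for a further reaction. For this reaction the sum is 17.9 kcal/mol, the computed barrier 17.4 kcal/mol: a gap of 0.5 kcal/mol, inside the margin.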